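Look at this step with me: `c1ccc([C:8]#[N+:4][CH2-:2])cc1.c1coc([C:3]#[CH:7])c1>>c1ccc([C:8]2=[N:4][CH2:2][C:3](c3ccco3)=[CH:7]2)cc1`. The forecaster pictured a strongly nucleophilic three-atom unit spanning C8, N4 and C2, and it thought that high-lying occupied orbitals there would feed the empty orbital of the alkyne. The step drawn here, read from left to right, is a 1,3-dipolar cycloaddition of a nitrile ylide to an alkyne. Partner A is `[CH2-:2][N+:4]#[C:8]c1ccccc1`, which bears C2, N4 and C8, and partner B is `[CH:7]#[C:3]c1ccco1`, which bears C3 and C7.

What can you read off the drawing? Two bonds form, C8-C7 and C2-C3. The product holds a ring of five atoms. C7 is the terminal carbon of the alkyne, C3 carries the furan ring, C8 carries the phenyl ring and C2 is the methylene end.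

Which of the two new bonds should be the shorter at the transition state? The forecaster reasoned that the empty orbital of partner B would be largest on C7, so the strongest bonding contact should develop there. It judged that C8 would be the atom to reach C7. It expected C3 to be a poorer acceptor, and it expected C2-C3 to stay the longer of the two distances.

How high should the barrier be? The forecaster mistakenly assumed that conjugation to the furan ring, which is in fact an electron-rich π donor, would leave partner B electron-poor enough for a small orbital gap, and it reasoned that such a gap would give a low barrier. What should the transition state look like? The forecaster concluded that a low barrier and long forming bonds would mean an early transition state.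

Now open the calculation. It locates the transition state with a single imaginary frequency of 247i cm-1. Along the path the bonds change in one stage. Take C8-C7: the optimised structure has a C8-C7 distance of 2.44 Å at the transition state. The forecast of 2.20 Å for C8-C7 is 0.24 Å shorter than the calculated value. And C2-C3? In the same structure you find a C2-C3 distance of 2.61 Å. The forecast of 2.50 Å for C2-C3 is 0.11 Å shorter than the calculated value and counts as a hit. Set the two side by side: C2-C3 at the transition state, 2.61 Å, is longer than C8-C7, 2.44 Å. What does the imaginary mode do with these two bonds? C8-C7 makes up 31% of the stretching of the two forming bonds in the imaginary mode, and C2-C3 makes up 69% of the stretching of the two forming bonds in the imaginary mode. Where do the two bonds finish? You reach a C8-C7 distance of 1.47 Å at the product end of the path and a C2-C3 distance of 1.51 Å.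

Now the energies, and you need their footing: unless something else is named, an energy here is an electronic energy at ωB97M-V/def2-TZVP on geometries from B3LYP-D3(BJ)/def2-SVP in the gas phase, and a barrier is counted from the complex of the two partners. What does it cost to bring the partners into their transition-state shapes? The 7.3 kcal/mol of electronic energy to distort partner A, the 6.6 kcal/mol of electronic energy to distort partner B and the electronic interaction energy of -11.1 kcal/mol between them add up to the barrier of 2.8 kcal/mol in electronic energy above the separated molecules at B3LYP-D3(BJ)/def2-SVP in the gas phase. For the step itself you arrive at a barrier in electronic energy above the complex of the two partners at ωB97M-V/def2-TZVP//B3LYP-D3(BJ)/def2-SVP in the gas phase that comes to 9.5 kcal/mol. The blind forecast of 10.0 kcal/mol for the barrier in electronic energy above the complex of the two partners at ωB97M-V/def2-TZVP//B3LYP-D3(BJ)/def2-SVP in the gas phase lies 0.5 kcal/mol over the calculated value and counts as a hit. What waits beyond the barrier? The path ends with a reaction energy in electronic energy between the minima at the two ends of the path at ωB97M-V/def2-TZVP//B3LYP-D3(BJ)/def2-SVP in the gas phase that comes to -96.0 kcal/mol.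

One question remains: how much of the new bonds exists at the transition state? The charges are IAO charges and the bond orders are of Wiberg's kind, in the IAO basis, at B3LYP-D3(BJ)/def2-SVP. You read a C8-C7 bond order of 0.21 at the transition state and a C2-C3 bond order of 0.16. Beside them stand a C7-C3 bond order of 2.56 and a C2-N4 bond order of 1.52. C8-C7 has covered 18% of the way to its product bond order, and C2-C3 has covered 16% of the way to its product bond order. C8-C7 and C2-C3 are about equally far along at the transition state. On average the two forming bonds stand at 17% of their change in bond order at the transition state. The blind forecast that the transition state would be early holds: this is an early transition state.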